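Start with what sits on the reacting atoms in this reaction: `COC(=O)[N-:6]/[N+:2](C)=[N:8]/C.CS[C:1]#[C:9]C>>COC(=O)[N:6]1[N:2](C)[N:8](C)[C:1](SC)=[C:9]1C`. The step drawn here, read from left to right, is a 1,3-dipolar cycloaddition of an azimine to an alkyne. Which molecule brings what? The azimine `COC(=O)[N-:6]/[N+:2](C)=[N:8]/C` is a chain of three nitrogens. Its end atom N6 carries a methoxycarbonyl group and the formal negative charge. Its middle atom N2 carries a methyl group and the formal positive charge, and a double bond joins N2 to N8, the other end of the chain, which carries a methyl group of its own. The alkyne `CS[C:1]#[C:9]C` has two different ends: C1 carries a methylthio group, attached through sulfur, and C9 carries a methyl group. How many of the reacting atoms carry a group? All five of them, as you can read from the drawing.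

Now, which atom meets which? As drawn, the methyl-bearing nitrogen N8 joins C1, the carbon with the sulfur, and the nitrogen N6 with the methoxycarbonyl group joins C9, the carbon with the methyl group. What has to change in the bonds? Two bonds form, N8-C1 and N6-C9. N8-N2 drops to a single bond. C1-C9, the triple bond of the alkyne, drops to a double bond. At the saddle point, the reacting atoms form a ring of five atoms. The product `COC(=O)N1C(C)=C(SC)N(C)N1C` is neutral at every atom as drawn, and what is new in it is a five-membered ring of three nitrogens and two carbons, whose one double bond lies between the carbon bearing the methylthio group and the carbon bearing the methyl group.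

Gas phase, electronic energies, barriers from the separated molecules; the geometries come from B3LYP-D3(BJ)/def2-SVP. The barrier of this step: 18.2 kcal/mol at B3LYP/def2-SVP; 7.5 kcal/mol at B3LYP-D3(BJ)/def2-SVP; the move, -10.7 kcal/mol. Of its class 255 steps are computed alike: for them that move has a median of -8.8 kcal/mol, and eight of ten lie between -10.2 kcal/mol and -7.4 kcal/mol: this step lies under the lower end of that span. Add the class's median to a barrier at B3LYP/def2-SVP: in eight of ten or more of these steps the sum lay within 1.4 kcal/mol of the barrier at B3LYP-D3(BJ)/def2-SVP; on a next step of the class allow for as much. Held against this step: the sum, 9.4 kcal/mol, lies 1.9 kcal/mol from the barrier at B3LYP-D3(BJ)/def2-SVP, 7.5 kcal/mol: outside the allowance. With the geometries unchanged, a better level, ωB97M-V/def2-TZVP, gives this step a barrier of 15.0 kcal/mol.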